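`C[C:7]1=[CH:4][CH2:11][CH:9]=[C:3](Oc2ccccc2)[CH2:8]1`

Two methylene carbons of the six-membered ring, C8 and C11, hold the reacting hydrogens in `C[C:7]1=[CH:4][CH2:11][CH:9]=[C:3](Oc2ccccc2)[CH2:8]1>>C[c:7]1[cH:4][cH:11][cH:9][c:3](Oc2ccccc2)[cH:8]1.[H][H]`. As drawn, from left to right, this step is a loss of dihydrogen from a cyclohexa-1,4-diene to an arene. C8 lies between C7, which bears a methyl group, and C3, which bears a phenoxy group. C11 lies between C4 and C9, each a ring carbon with one hydrogen. The ring double bonds of the reactant are C4-C7 and C3-C9. H11 stands on C11 and H8 on C8, and each of these carbons carries one further hydrogen. Two ring atoms separate C8 from C11 on each side of the ring, so H11 and H8 start on carbons that share no neighbour. The H11-C11 bond and the C8-H8 bond break, and the H11-H8 bond forms, which gives `[H][H]`. In the product `C[c:7]1[cH:4][cH:11][cH:9][c:3](Oc2ccccc2)[cH:8]1`, C8 and C11 each bear one hydrogen, and C4-C7, C3-C9, C7-C8, C8-C3, C11-C4 and C11-C9 are drawn as bonds of the arene ring. Every barrier is taken from the reactant at its lowest located minimum; all barriers rest on electronic energies from B3LYP-D3(BJ)/def2-SVP; no structure was relaxed in a solvent model: each such model acts on the gas-phase geometries as they are. For this step a barrier of 48.3 kcal/mol in the gas phase stands beside one of 48.1 kcal/mol in a conductor-like polarizable continuum model of toluene; the shift with the change of medium is -0.2 kcal/mol. Taking the 117 counted steps of the class together, eight of ten shifts lie from -0.3 kcal/mol to -0.1 kcal/mol, around a median of -0.2 kcal/mol; this step, itself counted, lies within that span. Where a further step of this class comes in, to get the barrier in the conductor-like model of toluene, take 0.2 kcal/mol off the one in the gas phase; the margin on that is 0.1 kcal/mol, the farthest that the span runs from its median; the margin speaks of the shift alone and leaves open whether the continuum model is right. For the step at hand, 48.3 kcal/mol less 0.2 kcal/mol gives 48.1 kcal/mol, the very value computed in the conductor-like model of toluene, to the tenth; the barrier in the gas phase, left as it is, lies 0.2 kcal/mol from the value computed in the conductor-like model of toluene.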